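Good morning; look at the board. `CN[C:10](=O)/[C:6](=[CH:1]/O)[NH2:8]>>CN[C:10](=O)[CH:1](O)[C-:6]=[NH2+:8]` is the first reaction, and `C/[C:3](N/[CH:2]=[CH:9]\N)=[CH:4]/[CH3:12]>>C[C:3]1([CH:4]=[CH2:12])N[CH:2]1[CH2:9]N` is the second reaction.

What goes into the first reaction? One open-chain molecule, `CN[C:10](=O)/[C:6](=[CH:1]/O)[NH2:8]`. Read it from the left: a methyl group on an amide nitrogen, then the carbonyl carbon C10 with its oxygen, then C6. C6 carries three things: the amide carbon C10, the amino group N8, and a double bond to C1. C1 is the other end of that alkene, and it carries a hydroxyl group and one hydrogen. You have, then, an alkene with an amino group and an amide on one carbon and a hydroxyl group on the other. Count the bonds to hydrogen while you are there: three in the methyl group, one on the amide nitrogen, two on N8, one on C1 and one on the hydroxyl oxygen, eight altogether.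

Now the change. C10-C6 breaks and C10-C1 forms, which means the whole methylamide group steps from one alkene carbon to its neighbour. C6-C1 drops to a single bond, and C6-N8 rises to a double bond. At the saddle point C10, C6 and C1 make a ring of three, with the changing bond C6-N8 outside it. Every hydrogen keeps its partner. Look at what is left, `CN[C:10](=O)[CH:1](O)[C-:6]=[NH2+:8]`. C1 is now a saturated carbon holding the hydroxyl group, its hydrogen, the amide carbon C10 and C6. C6 has two neighbours, C1 and N8, and is drawn with a negative formal charge; N8, still with both hydrogens, is drawn with a positive one. Formal charges are new: the reactant drawing shows none. The chain is open at the start and open at the end.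

The level is ωB97M-V/def2-TZVP on geometries from B3LYP-D3(BJ)/def2-SVP in the gas phase throughout; each barrier is counted from the minimum at the reactant end of the path. Zero-point and thermal terms come from a frequency calculation at B3LYP-D3(BJ)/def2-SVP, at 298.15 K. The first reaction's barrier in kcal/mol: electronic energy 58.9; with zero-point energy 57.1; enthalpy 57.0; free energy (harmonic, 1 atm) 57.3; free energy (low modes after Grimme, 1 M) 57.3.

Turn to the second reaction, which starts from `C/[C:3](N/[CH:2]=[CH:9]\N)=[CH:4]/[CH3:12]`. Again you have one open-chain molecule, this time built from carbon, nitrogen and hydrogen alone. A secondary amine nitrogen stands in the middle of the chain and joins two alkenes. On one side it is bonded to C3, which also bears a methyl group and a double bond to C4; C4 carries one hydrogen and the methyl carbon C12, and H12 is one of the three hydrogens on C12. On the other side the nitrogen is bonded to C2, C2 is double bonded to C9, and C9 bears a primary amino group. Count the bonds to hydrogen again: three in each of the two methyl groups, one each on C4, C2, C9 and the central nitrogen, and two on the amino group, twelve altogether.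

Six bonds change here. C12-H12 breaks and C9-H12 forms: the hydrogen passes from one carbon to another. C3-C2 forms, joining the two carbons that flank the central nitrogen. C12-C4 rises to a double bond, while C3-C4 drops to a single bond and C2-C9 drops to a single bond. The reacting atoms C3, C4, C12, H12, C9 and C2 form a ring of six at the saddle point. What is there at the end? The product is `C[C:3]1([CH:4]=[CH2:12])N[CH:2]1[CH2:9]N`. It holds a ring of three atoms, two carbons and the nitrogen between them. C3 keeps its methyl group and now bears a vinyl group, C4 and C12; C2 bears a methylene carbon, C9, with the former H12 and the amino group on it. All atoms are drawn neutral.

The barrier of the second reaction, kind by kind, in kcal/mol: 54.2 (electronic energy), 51.7 (with zero-point energy), 50.6 (enthalpy), 54.0 (free energy, harmonic, 1 atm), 53.4 (free energy, low modes after Grimme, 1 M). From 1 atm to 1 M neither free-energy barrier moves: in each reaction one species becomes one saddle point. Apart from the standard state, the last step moves the first reaction's barrier by 0.0 and the second's by -0.6 kcal/mol: the low modes' treatment after Grimme.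

Put the two drawings next to each other. Each reaction begins with one open chain that holds an alkene carbon bearing an amino group, and each makes a new carbon-carbon bond. There the likeness ends. The first reaction has two oxygen atoms, in an amide and a hydroxyl group; the second reaction has none. The first reaction moves a carbon group to the neighbouring carbon and ends as an open chain with two formal charges; the second reaction moves a hydrogen across the chain, closes a ring and ends neutral.

Sorting the two by what moves, one or more of the bonds that form or break in the second reaction end at a hydrogen atom, in the first reaction none does; both start from one molecule and end as one. With the amide shift placed beside the hydrogen shift, the calculation finds that counted as the first reaction's barrier less the second's, the gap is +4.7 kcal/mol in electronic energy and +3.9 kcal/mol in free energy (low modes after Grimme, 1 M): it has moved by no more than 1.0 kcal/mol. Next, for the same pair of shifts, zero-point energy shifts the second reaction's barrier by -2.5 and the first reaction's by -1.8 kcal/mol; 0.7 kcal/mol lies between the two steps, and the lower one is the second reaction's. Count the bonds to hydrogen off the two reactant drawings: the first reaction has eight modes above 2,500 cm-1 in the reactant and eight at the saddle point; the second has twelve and eleven; in both the first count equals the number of bonds to hydrogen atoms. Where C12-H12 breaks and C9-H12 forms, a hydrogen is on the move; the modes above 2,500 cm-1 move the first reaction's barrier by 0.0 and the second's by -4.3 kcal/mol: the second reaction's part is the lower by 4.3 kcal/mol; all other modes together move the first's by -1.8 and the second's by +1.8 kcal/mol. Looking beyond your two cases, as in 79 of 100 pairs of this kind, the reaction with a hydrogen among the atoms whose bonds form or break has the lower zero-point step. In the second reaction the bond to hydrogen that is being broken has lost its stiff stretch at the saddle point: that motion has become the way over the barrier; half a quantum of a stretch near 3,000 cm-1, some 4 kcal/mol, is no longer there to be paid. Back to the amide shift and its relatives: -1.8 kcal/mol is the first reaction's zero-point step; the 665 reactions from one molecule with no hydrogen among the atoms whose bonds form or break, whose changing bonds close a ring of three, have a median of -1.8, with the first tenth at -2.6 and the last at -1.0 kcal/mol: it lies between the two tenths. For the hydrogen passing from C12 to C9, -2.5 kcal/mol is the second reaction's zero-point step; the 830 reactions from one molecule, where a hydrogen goes from carbon to carbon, have a median of -3.7, with the first tenth at -5.2 and the last at -2.7 kcal/mol: it lies above the last.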